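Let us begin with what is on the board. One partner is `c1ccc([C:8]#[N+:3][S-:1])cc1`: a phenyl ring sits on C8, C8 is triply bonded to N3, and N3 carries S1 at the end of the chain. N3 has the formal positive charge, S1 has the formal negative one, and S1 bears no substituent. The other partner is `C/[CH:9]=[CH:4]/CC#N`. C9 carries a methyl group, and C4 carries a cyanomethyl group, a methylene that bears the cyano group. Each alkene carbon thus has one carbon substituent and one hydrogen.

Now the fork. The two ends of the chain, C8 and S1, have to reach the two alkene carbons, and there are two ways to pair them. Two bonds form on each path. On path 1, C8-C9 forms and S1-C4 forms: `c1ccc([C:8]#[N+:3][S-:1])cc1.C/[CH:9]=[CH:4]/CC#N>>C[C@@H:9]1[C:8](c2ccccc2)=[N:3][S:1][C@H:4]1CC#N`. On path 2, C8-C4 forms and S1-C9 forms: `c1ccc([C:8]#[N+:3][S-:1])cc1.C/[CH:9]=[CH:4]/CC#N>>C[C@H:9]1[S:1][N:3]=[C:8](c2ccccc2)[C@@H:4]1CC#N`. Either way C4-C9 drops to a single bond and C8-N3 drops to a double bond. Each product is a five-membered ring. In the product of path 1, the ring carbon next to the phenyl-bearing carbon holds the methyl group, and the cyanomethyl group stands on the ring carbon bonded to sulfur. In the product of path 2, these two groups have traded places.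

From the drawings, one would expect the methylene to insulate the cyano group from the double bond. The forecaster reasoned that any asymmetry between C9 and C4 would come mainly from the inductive pull of the cyanomethyl group. The forecaster inferred that C4 would be the slightly poorer donor and that C9 would be the more electron-rich alkene carbon, which is probably mistaken, since that pull should draw the π electrons towards C4 and make it the richer one. The forecaster pictured the sulfur end as the soft, nucleophilic terminus and the carbon end as the electrophilic one. The forecaster reasoned that S1 should seek the alkene carbon with the larger, inductively withdrawing group, while C8 should seek the supposedly more nucleophilic carbon. The forecaster thought that path 2 would pair the electrophilic dipole carbon with the supposedly electron-poorer alkene carbon. The forecaster expected that path 1 would have the lower barrier. The forecaster reasoned that the two saturated substituents would differ only subtly, and that this should limit the gap between the two barriers.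

Before any energy goes on the board, a word on how we count: energies are given in electronic energy at ωB97M-V/def2-TZVP//B3LYP-D3(BJ)/def2-SVP in the gas phase and a barrier is counted from the separated molecules, unless something else is named. The blind forecast that path 1 would have the lower barrier holds: the barrier in electronic energy above the separated molecules at ωB97M-V/def2-TZVP//B3LYP-D3(BJ)/def2-SVP in the gas phase on path 1, 8.2 kcal/mol, is lower than that on path 2, 11.0 kcal/mol. Now the size of the gap. The blind forecast of 1.5 kcal/mol for the gap by which path 1 would lie below the other, both barriers taken in electronic energy above the separated molecules at ωB97M-V/def2-TZVP//B3LYP-D3(BJ)/def2-SVP in the gas phase, came out 1.3 kcal/mol too small, which counts as a hit.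

We write the two paths side by side. Path 1 is favoured over path 2, of the paths computed, and the barrier in electronic energy above the separated molecules at ωB97M-V/def2-TZVP//B3LYP-D3(BJ)/def2-SVP in the gas phase of path 1 lies 2.8 kcal/mol below that of path 2.

What do the two transition states look like? We track the two new bonds on each path, and we need a common measure for them: the bond orders are of Wiberg's kind, in the IAO basis, at B3LYP-D3(BJ)/def2-SVP. We begin with path 1. C8-C9 has covered 33% of the way to its product bond order at the transition state of path 1, and S1-C4 has covered 31% of the way to its product bond order. Then we turn to path 2. C8-C4 has covered 30% of the way to its product bond order at the transition state of path 2, and S1-C9 has covered 30% of the way to its product bond order. Within that pair, C8-C4 and S1-C9 are about equally far along at the transition state of path 2.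

Let us now hold the two transition states up against each other. The transition state is early in both paths. The two paths are about the same in the mean share of their change in bond order that the two forming bonds have made and the synchronicity, all at the transition state.

What about the two products? The reaction energy in electronic energy between the separate, relaxed molecules of the two sides at ωB97M-V/def2-TZVP//B3LYP-D3(BJ)/def2-SVP in the gas phase on path 2, -52.0 kcal/mol, and that on path 1, -52.2 kcal/mol, are about the same.

We can also look at the two barriers once more with the method that gave us the geometries. The barrier in electronic energy above the separated molecules at B3LYP-D3(BJ)/def2-SVP in the gas phase on path 1, 4.1 kcal/mol, is lower than that on path 2, 6.3 kcal/mol.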